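`C[C:1](=[O:5])[CH:7]=[C:9]=[O:10].c1coc([C:3]#[CH:2])c1>>C[c:1]1[o:5][cH:2][c:3](-c2ccco2)[c:9](=[O:10])[cH:7]1`

`C[C:1](=[O:5])[CH:7]=[C:9]=[O:10].FC(F)(F)[C:3]#[CH:2]>>C[c:1]1[o:5][cH:2][c:3](C(F)(F)F)[c:9](=[O:10])[cH:7]1`

The pair shown is made of two reactions of a single class: from left to right as drawn, a [4+2] cycloaddition of an alpha-oxoketene with an alkyne to a 4H-pyran-4-one each time.

Both reactions start from the same alpha-oxoketene, `C[C:1](=[O:5])[CH:7]=[C:9]=[O:10]`, in which C1 bears a methyl group and a double bond to O5, and C7 links C1 to the ketene carbon C9, which carries O10. On the left-hand side of the 2-furyl member this molecule stands beside the alkyne `c1coc([C:3]#[CH:2])c1`, and on that of the trifluoromethyl member beside the alkyne `FC(F)(F)[C:3]#[CH:2]`. In each alkyne C2 carries hydrogen and C3 carries the group that varies. The right-hand side is one molecule: `C[c:1]1[cH:7][c:9](=[O:10])[c:3](-c2ccco2)[cH:2][o:5]1` for the 2-furyl member and `C[c:1]1[cH:7][c:9](=[O:10])[c:3](C(F)(F)F)[cH:2][o:5]1` for the trifluoromethyl member. Each of these two products holds a six-membered ring. That ring runs O5, C2, C3, C9, C7, C1, and it closes through two new bonds that the left-hand side lacks: O5-C2 forms and C9-C3 forms. None of the bonds of the left-hand side is gone outright. Among them, O5-C1 drops to a single bond, C7-C9 drops to a single bond, C1-C7 rises to a double bond, and C2-C3 passes from triple to double. The changed group is the 2-furyl group in the 2-furyl member and the trifluoromethyl group in the trifluoromethyl member. On both sides it stands on C3, directly on an atom whose bonds change.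

Neither the kind of energy nor the medium changes: each number is an electronic reaction energy in the gas phase; a reaction energy is, for both members, the difference between the separate, relaxed molecules of the two sides, left-hand side subtracted from right-hand side; two reaction energies within 1.0 kcal/mol of each other are too close to call; otherwise the more negative one is named as the lower; the same structures, those optimised at B3LYP-D3(BJ)/def2-SVP, are used at both levels. At M06-2X/def2-TZVP the 2-furyl member shows a reaction energy of -59.9 kcal/mol, the trifluoromethyl member one of -62.4 kcal/mol: a difference of 2.5 kcal/mol, and the trifluoromethyl member lies lower. Taken at ωB97M-V/def2-TZVP, the reaction energy is -59.4 kcal/mol in the 2-furyl member's case and -61.8 kcal/mol in the trifluoromethyl member's: the trifluoromethyl member is lower in reaction energy by 2.4 kcal/mol. The trifluoromethyl member's reaction energy less the 2-furyl member's equals the energy of an exchange on paper, in which the trifluoromethyl member's reaction runs forwards and the 2-furyl member's backwards. On going from M06-2X/def2-TZVP to ωB97M-V/def2-TZVP the reaction energy of the 2-furyl member shifts by +0.5 kcal/mol, the one of the trifluoromethyl member by +0.6 kcal/mol; the difference was -2.5 kcal/mol and becomes -2.4 kcal/mol: a change of 0.1 kcal/mol. Within the class (333 counted pairs from 229 reactions), 0.3 kcal/mol is the median size of a difference's change, 0.5 kcal/mol that of a reaction energy's shift; in eight pairs out of ten the change is 0.6 kcal/mol or less; 214 pairs can be ranked at M06-2X/def2-TZVP, and at ωB97M-V/def2-TZVP the ranking is unchanged in 202, reversed in none and lost, as too close, in 12; that count includes this pair. If the pair is a new one of this class, take the difference at ωB97M-V/def2-TZVP to be its value at M06-2X/def2-TZVP: within 0.6 kcal/mol of that value eight times out of ten; of the 214 ranked pairs the ranking survives in 202; for a single reaction energy the median shift is 0.5 kcal/mol, above the difference's 0.3 kcal/mol yet under two times that; the counts compare one setting with the other and give no verdict on either level. Held against that rule, this pair's difference changes by 0.1 kcal/mol, within the rule's 0.6 kcal/mol; the trifluoromethyl member stays the lower member, at M06-2X/def2-TZVP and at ωB97M-V/def2-TZVP.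

How often such an estimate holds was counted on some computed cases of the class; for further cases it may hold less often.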